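The forecaster could see the structures, the bonds that change, the level, the medium and what was asked. It could see no number of the calculation. The reaction as drawn was this: `C(n1ccc2c1c(nc(N)n2)NCc1noc(c1)C)c1ncc[c:4](c1)[Cl:3].c1ccc[c:2](c1)[O-:1]>>C(Nc1c2c(ccn2Cc2ncc[c:4](c2)[O:1][c:2]2ccccc2)nc(n1)N)c1cc(C)on1.[Cl-:3]`.

What can be read off the drawing? The substrate carries Cl3 on C4 of a ring that holds one nitrogen atom. The phenoxide carries its negative charge on O1, which is bonded to C2. In the product O1 is bonded to both C2 and C4, and chlorine has left as chloride. C4-O1 forms and C4-Cl3 breaks. What happens here is an attack of an anionic nucleophile on a halogen-bearing aromatic carbon.

What should the transition state and the barrier look like from the structures alone? The forecaster reasoned that the ring nitrogen para to C4 was well placed to take up negative charge. It judged that the ring held no other strong acceptor. The forecaster expected no deep addition intermediate and pictured a single transition state. The forecaster reasoned that phenoxide was a fairly weak nucleophile, so the transition state should be somewhat late in the approach of oxygen. The forming bond C4-O1 should be well developed there, and C4-Cl3 should be stretched moderately.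

The forecaster assumed that the phenoxide oxygen would begin in favourable contacts with the secondary amine and the amino group. It reasoned that the anion would have to leave these contacts at least partly to reach C4. It concluded that the lost contacts and a tighter geometry should add to the intrinsic barrier of a stabilized nucleophile on a ring with one activator.

How high is the barrier? A neural network potential named OrbMol v2 provided both geometries and energies. Gas-phase free energy (low modes treated after Grimme, at 298 K and 1 atm) is meant, measured from the partners' complex, unless said otherwise. The calculation shows a barrier of 15.7 kcal/mol. The blind forecast of 24.0 kcal/mol for the barrier turned out 8.3 kcal/mol too high. The step as a whole carries a -23.3 kcal/mol reaction energy from one end of the path to the other, with the products together as one complex. The barrier belongs to one starting conformer.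

What do the bonds around the reacting atoms look like at the saddle point? GFN2-xTB supplied charges and Wiberg bond orders. The optimised structure carries a bond order of 0.38 for C4-O1 at the saddle point, a bond order of 0.91 for C4-Cl3 and a bond order of 1.23 for C2-O1.

How long is C4-O1? The new bond appears with C4-O1 measuring 1.36 Å at the product end of the path. Set beside that stands C4-O1 at 1.91 Å in the transition state. The forecast of 1.85 Å for C4-O1 lay 0.06 Å too short.

And C4-Cl3? The calculation shows a C4-Cl3 distance of 1.74 Å in the path's first minimum. Beside it stands C4-Cl3 at 1.77 Å in the transition state. The guess of 2.05 Å for C4-Cl3 proved 0.28 Å too long. The potential approximates ωB97M-V in def2-TZVPD. To agree with DFT on similar steps, the energy of the saddle point was lowered by three tenths of a kcal/mol.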